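I start from the drawing: `C[Si:4](C)(C)[C:3](C#N)(C#N)[C:7]#[N:8]>>C[Si:4](C)(C)[N:8]=[C:7]=[C:3](C#N)C#N`. The forecaster pictured silicon passing through a four-membered arrangement of Si4, C3, C7 and N8. As drawn, from left to right, this step is a 1,3 shift of silicon from carbon to nitrogen in alpha-silyl nitriles.

I read the structures next. Si4 carries three methyl groups and sits on C3. C3 carries three cyano groups. One of them is C7-N8, with N8 at its end. In the drawn product Si4 sits on N8. So Si4-C3 breaks and Si4-N8 forms. C3-C7 rises to a double bond. C7-N8 goes from triple to double. The other two cyano groups stay on C3. That settles the bonds. I commit to that and move on.

Now the road to a barrier. I follow the forecaster's reasoning one step at a time. The forecaster reasoned that silicon would cope with the four-membered arrangement far better than carbon. It expected N8 to offer its lone pair to silicon before the old bond was gone. The forecaster argued that the two further cyano groups would stabilize C3 as a negative center. It expected Si4-C3 to be polarized and easy to stretch. The forecaster thought that N8 would be a decent nucleophile toward silicon. It expected a strong new silicon-nitrogen bond and a downhill step. The forecaster concluded that the barrier would stay under the cost of the same shift at carbon.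

Then the geometry. The forecaster expected Si4-C3 to be stretched at the transition state, since a carbanion-like carbon should tolerate a long bond. It expected Si4-N8 to be still long there, with silicon coordinating to nitrogen ahead of full transfer. The forecaster judged that the transition state would be central, since both bonds would be partly made or broken and the step downhill.

Now I leave the forecast and commit to numbers. Energy comes first. Barriers are counted from the minimum at the reactant end of the path; unless something else is named they are given in electronic energy, in the gas phase, at ωB97M-V/def2-TZVP//B3LYP-D3(BJ)/def2-SVP. The calculation yields a barrier of 33.8 kcal/mol in electronic energy above the minimum at the reactant end of the path at ωB97M-V/def2-TZVP//B3LYP-D3(BJ)/def2-SVP in the gas phase. The blind forecast of 22.0 kcal/mol for the barrier in electronic energy above the minimum at the reactant end of the path at ωB97M-V/def2-TZVP//B3LYP-D3(BJ)/def2-SVP in the gas phase lies 11.8 kcal/mol under the calculated value.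

On to the bond that breaks. The optimised reactant has Si4-C3 measuring 2.03 Å at the reactant end of the path. From there I move on to Si4-C3 measuring 2.77 Å at the transition state. The forecast of 2.35 Å for Si4-C3 is 0.42 Å shorter than the calculated value.

Now the bond that forms. In the calculation I find Si4-N8 measuring 1.79 Å at the product end of the path. Next I set down Si4-N8 measuring 2.57 Å at the transition state. The forecast of 2.05 Å for Si4-N8 is 0.52 Å shorter than the calculated value.

One question remains: the look of the transition state. The bond orders are of Wiberg's kind, in the IAO basis and the charges are IAO charges, at B3LYP-D3(BJ)/def2-SVP. I start with the bonds at silicon, which show a bond order of 0.11 for Si4-C3 at the transition state and a bond order of 0.10 for Si4-N8. The cyano unit shows a bond order of 1.16 for C3-C7 and a bond order of 2.53 for C7-N8. I turn the orders at silicon into progress along each bond. Si4-C3 stands at 84% of its change in bond order. Si4-N8 stands at 11% of its change in bond order. At the transition state, Si4-N8 is less advanced than Si4-C3. I weigh both bonds at once. On average the two forming and breaking bonds stand at 48% of their change in bond order at the transition state. The blind forecast that the transition state would be central holds: the transition state is central.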